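Start with the bonds that have to change in `Fc1cc(F)cc([S@:3]([CH2:7][CH:8]=[CH2:1])=[O:6])c1>>Fc1cc(F)cc([S:3][O:6][CH2:1][CH:8]=[CH2:7])c1`: C1-O6 has to form and C7-S3 has to break. As drawn, from left to right, this step is a [2,3]-sigmatropic rearrangement of an allylic sulfoxide or selenoxide (the Mislow-Evans type).

A sceptic reads the drawing atom by atom. On the left S3 carries the difluorophenyl ring, the oxygen O6 and the methylene carbon C7. C7 is joined to C8, and a double bond links C8 to the terminal carbon C1. On the right S3 carries the ring and O6, O6 carries C1, and the chain runs from C1 through C8 to C7. C1-C8 and S3-O6 each drop to a single bond, and C8-C7 rises to a double bond. The allyl chain changes its point of attachment: C7 holds it to sulfur on the left, C1 holds it to oxygen on the right. The ring with its two fluorine atoms is drawn alike on both sides. S3 is drawn as a stereocentre on the left and has two neighbours on the right.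

All of this is bookkeeping; none of it says how the atoms get there or what it costs. Those claims need numbers, and the numbers need their terms. The level is B3LYP-D3(BJ)/def2-SVP in the gas phase and the energies are given in electronic energy, unless something else is named; a barrier is counted from the minimum at the reactant end of the path. The bond orders are of Wiberg's kind, in the IAO basis.

Now test the atoms. How long are C1-O6 and C7-S3 at the first point worth checking? At 50% of the stretch of the path in which the bonds change the electronic energy at B3LYP-D3(BJ)/def2-SVP in the gas phase is 10.2 kcal/mol above the minimum at the reactant end of the path, with C1-O6 at 2.26 Å (bond order 0.24), C7-S3 at 2.42 Å (0.40). Is that point the summit, then, or where does the transition state lie? The transition state lies at 56% of the stretch of the path in which the bonds change. How high is it? The calculation gives a 10.4 kcal/mol barrier in electronic energy above the minimum at the reactant end of the path at B3LYP-D3(BJ)/def2-SVP in the gas phase. Beside it stands the calculation's other figure, a 23.3 kcal/mol barrier in electronic energy above the minimum at the reactant end of the path at ωB97M-V/def2-TZVP//B3LYP-D3(BJ)/def2-SVP in the gas phase.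

The pair still needs testing: do C1-O6 and C7-S3 change together, or one after the other? Along the path C1-O6 lags behind C7-S3. Where does each reach the midpoint of its change? C7-S3 reaches half of its change at 49% of the stretch of the path in which the bonds change, and C1-O6 reaches half of its change at 69% of that stretch. The path has a single stage.

Near the close of the stretch, what remains of C7-S3, and how long is C1-O6? At 98% of the stretch of the path in which the bonds change the electronic energy at B3LYP-D3(BJ)/def2-SVP in the gas phase is 3.9 kcal/mol below the minimum at the reactant end of the path, with C1-O6 at 1.49 Å (bond order 0.87), C7-S3 at 2.84 Å (0.04). The point at 98% of that stretch is not the path's end: its energy stands 7.9 kcal/mol above the minimum at the product end of the path. Over the step the calculation finds a reaction energy in electronic energy between the minima at the two ends of the path at B3LYP-D3(BJ)/def2-SVP in the gas phase that comes to -11.8 kcal/mol. The def2-SVP basis is too small for the bonds of oxidised sulfur. This step's reaction energy is better taken from ωB97M-V/def2-TZVP, which on the same geometries gives -1.7 kcal/mol. By experiment, the equilibrium between an allylic sulfoxide and its sulfenate usually lies on the side of the sulfoxide.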